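`[Pd:2](<-[P:3](C(C)(C)C)(C(C)(C)C)c1ccccc1-c1ccccc1)([Cl:4])[C@@H:1](C(OC)=O)[CH2:5]c1ccc(cc1)/N=c1/sn(c(-c2cc(Cl)ccc2)n1)C`

Our organic partner is a methyl ester whose alpha carbon, C1, sits on Pd2 through a single bond. The next carbon along, C5, carries H5 and a benzene ring, and the para position of that ring holds an imine nitrogen. This nitrogen leads to a thiadiazole-type ring with a methyl on the nitrogen beside sulfur and a meta-chlorophenyl group on the neighbouring carbon. We put the whole step on the board: `[Pd:2](<-[P:3](C(C)(C)C)(C(C)(C)C)c1ccccc1-c1ccccc1)([Cl:4])[C@@H:1](C(OC)=O)[CH2:5]c1ccc(cc1)/N=c1/sn(c(-c2cc(Cl)ccc2)n1)C>>[PdH:2]<-1(<-[P:3](C(C)(C)C)(c2c(cccc2)-c2ccccc2)C(C)(C)C)(<-[CH:1](=[CH:5]1c1ccc(cc1)/N=c1\nc(n(C)s1)-c1cc(Cl)ccc1)C(=O)OC)[Cl:4]`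

The drawing shows a beta-hydride elimination at palladium. In the starting complex Pd2 carries a biphenylyl di-tert-butylphosphine and chloride. The source of both energies and geometries is OrbMol v2 (a neural network potential). The drawing leaves it out, but at the start H5 and C5 are already held by Pd2, an agostic contact. By the drawing, Pd2-H5 forms, and C5-H5 breaks; C5 joins Pd2 as part of the bound alkene. This is a single step of the cycle, from a complex treated as formed. At the start C1 stands across Pd2 from P3, at the end the former H5 from Cl4, and no rearranged form was computed. At the end the two groups on the bound alkene stand on opposite sides of the double bond.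

Shown a note on the starting form, the drawing and the kind of step, and no number, the forecaster reasoned that the agostic start had already paid for much of the reorganisation, leaving a short slide of H5 onto the metal while C1 and C5 tightened toward a double bond. It judged that the bulky phosphine kept the complex open, with no ligand needing to leave and a free site beside C1. With H5 arriving opposite chloride, a weak partner across the metal, it looked for a strong metal-hydrogen bond to develop. It took the ester on C1 to make the alkene a good acceptor of electrons from the metal, and the aryl ring on C5, helped by its electron-rich imine, to carry the partial positive charge as the hydride left. Against this it weighed a fairly strong agostic minimum at an electron-poor metal and a small cost for rotating the crowded aryl group, and it settled on a low barrier. At the transition state it pictured the metal-hydrogen bond almost formed and the carbon-hydrogen bond stretched well past its agostic length.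

OrbMol v2 approximates ωB97M-V/def2-TZVPD, and a small network trained at this level on similar steps corrected the electronic energies. How tall is the climb from this agostic start? Barriers start from the first minimum, in gas-phase electronic energy. The board reads a climb of 3.5 kcal/mol to the saddle point. One starting conformer lies behind the barrier. On the barrier the forecaster gave 5.0 kcal/mol, which is 1.5 kcal/mol too high.

How far does H5 travel from C5? In the reactant form C5-H5 is 1.20 Å, at the saddle point 1.69 Å, and the forecast of 1.50 Å for C5-H5 at the saddle proved 0.19 Å too short. Where does it land on the metal? Pd2-H5 moves from 1.54 Å at the saddle to 1.52 Å in the product form, and the guess for Pd2-H5 in the transition structure, 1.60 Å, ended up 0.06 Å too long.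

What do the remaining atoms around palladium do along the way? Pd2-C5 moves from 2.32 Å in the reactant form to 2.29 Å at the transition state. In the reactant form Pd2-C1 is 2.03 Å, at the saddle point 2.15 Å, in the product form 2.34 Å, and Pd2-P3 moves from 2.41 Å in the reactant form to 2.34 Å at the transition state and to 2.28 Å in the product form. Pd2-Cl4 goes from 2.34 Å through 2.39 Å at the saddle to 2.42 Å. We turn to the organic fragment and the final triangle of atoms. C1-C5 passes from 1.48 Å in the reactant form to 1.40 Å at the transition state and to 1.36 Å in the product form. The angle C5-H5-Pd2 runs from 90° in the transition structure to 74° in the product form.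

We finish with the energy of the whole step. The end lies at 0.9 kcal/mol against the start, which counts as level. In one direction, forward or back, the barrier is near the error of the method. Electronic energies contain no zero-point energy, and a hydrogen moves in this step.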